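Which groups sit on the atoms that react? In `O=[C:8]=[CH:3]/[CH:9]=[CH:1]\[CH:5]=[CH:7]\C(F)(F)F>>O=[C:8]1[CH:3]=[CH:9][CH:1]=[CH:5][C@@H:7]1C(F)(F)F`, C8 at one end of the chain carries the oxygen and no hydrogen, and C7 at the other end carries one hydrogen and the trifluoromethyl group.

The step drawn here, read from left to right, is a six-electron ring closure of a dienylketene to a cyclohexa-2,4-dienone.

What does the open chain look like as drawn? In `O=[C:8]=[CH:3]/[CH:9]=[CH:1]\[CH:5]=[CH:7]\C(F)(F)F`, C8 is joined to C3 by a double bond, and double and single bonds alternate along the chain through C9, C1 and C5 to C7. C3 and C5 stand cis across the C9-C1 double bond, and the trifluoromethyl group stands trans to C1 across the C5-C7 double bond.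

Which bonds change? C8-C7 forms, and this new bond closes the ring. C8-C3 drops to a single bond, C9-C1 drops to a single bond, and C5-C7 drops to a single bond. C3-C9 rises to a double bond, and C1-C5 rises to a double bond.

What stands at C7 in `O=[C:8]1[CH:3]=[CH:9][CH:1]=[CH:5][C@@H:7]1C(F)(F)F`? Its four partners are hydrogen, the trifluoromethyl group, C5 and C8, all different, and the drawing gives this centre one configuration. C8 is now a ketone carbon in a ring of six carbons.

The barriers told here are electronic energies, all at B3LYP-D3(BJ)/def2-SVP; as its zero a barrier has the minimum at the reactant end of the path; no structure was relaxed in a solvent model: each such model acts on the gas-phase geometries as they are. This step's barrier is 8.0 kcal/mol in the gas phase and 7.8 kcal/mol in a conductor-like polarizable continuum model of toluene, and the shift is -0.2 kcal/mol. With 67 steps of this class counted, the shifts centre on a median of -0.2 kcal/mol, with eight of ten inside -0.3 kcal/mol to -0.1 kcal/mol; this step, itself counted, lies within that span. When a further step of the class is taken up, take 0.2 kcal/mol off the value in the gas phase, and the result estimates that step's barrier in the conductor-like model of toluene, plus or minus 0.1 kcal/mol, the span's greatest distance from the median; such a margin leaves the continuum model's own error aside. For the step at hand, 8.0 kcal/mol less 0.2 kcal/mol gives 7.8 kcal/mol, the very value computed in the conductor-like model of toluene, to the tenth; without the 0.2 kcal/mol of the rule the gap is 0.2 kcal/mol.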